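Both reactions join an azide to the same alkene, `C/[CH:5]=[CH:8]\OC(F)(F)F`. The trimethylsilyl member runs as `C[Si](C)(C)[N:3]=[N+:1]=[N-:9].C/[CH:5]=[CH:8]\OC(F)(F)F>>C[Si](C)(C)[N:3]1[N:1]=[N:9][C@H:5](C)[C@@H:8]1OC(F)(F)F`, and the 3-fluorophenyl member has the azide `Fc1cccc([N:3]=[N+:1]=[N-:9])c1` in its place. C8 carries the trifluoromethoxy oxygen and C5 carries the methyl group. N3 is the azide nitrogen that holds the varied group, N1 is the central nitrogen and N9 is the terminal one. Two bonds form, N3-C8 and N9-C5, and these close a ring of five atoms. The one change is the group on N3: trimethylsilyl in one member, 3-fluorophenyl in the other. That group sits directly on an atom that gains a bond.

What should this change do? The forecaster reasoned that the filled orbital of the alkene would give into the empty orbital of the azide. It reasoned that the 3-fluorophenyl group would pull this empty orbital down and make N3 a better acceptor, probably mistaking N3 for the electrophilic end, which in an azide is the terminal nitrogen, N9. It thought that the electropositive silicon would push electron density onto N3 and weaken that supposed role. The forecaster argued that the trifluoromethoxy group would be only a weak donor on the alkene. It also argued that conjugation surrendered by the aryl azide would narrow the difference. The forecaster expected the 3-fluorophenyl member to have the lower barrier, and it guessed a figure for the gap.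

Unless something else is named, barriers are counted from the separated molecules and given in electronic energy, in the gas phase, at ωB97M-V/def2-TZVP//B3LYP-D3(BJ)/def2-SVP. The blind forecast that the 3-fluorophenyl member would have the lower barrier holds: the barrier in electronic energy above the separated molecules at ωB97M-V/def2-TZVP//B3LYP-D3(BJ)/def2-SVP in the gas phase for the 3-fluorophenyl member, 21.1 kcal/mol, is lower than that for the trimethylsilyl member, 23.6 kcal/mol. On the size of the gap, the blind forecast of 2.0 kcal/mol for the gap by which the 3-fluorophenyl member would lie below the other, both barriers taken in electronic energy above the separated molecules at ωB97M-V/def2-TZVP//B3LYP-D3(BJ)/def2-SVP in the gas phase, came out 0.5 kcal/mol too small, which counts as a hit.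

In the calculation, the barrier in electronic energy above the separated molecules at ωB97M-V/def2-TZVP//B3LYP-D3(BJ)/def2-SVP in the gas phase of the 3-fluorophenyl member lies 2.5 kcal/mol below that of the trimethylsilyl member. A second pair of barriers comes from the method that supplied the geometries: the barrier in electronic energy above the separated molecules at B3LYP-D3(BJ)/def2-SVP in the gas phase for the trimethylsilyl member, 16.8 kcal/mol, is higher than that for the 3-fluorophenyl member, 14.6 kcal/mol.

What does each transition state look like? Throughout, by bond order is meant the Wiberg bond order in the IAO basis, by charge the IAO charge, at B3LYP-D3(BJ)/def2-SVP. The transition state is early in both members.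

The varied group sits on N3, and the bond to ask about next is N3-C8. The share of its change in bond order that N3-C8 has made at the transition state of the trimethylsilyl member, 36%, is larger than that at the transition state of the 3-fluorophenyl member, 30%.

The other new bond is N9-C5, between the terminal nitrogen and the carbon with the methyl group. The two members are about the same in the share of its change in bond order that N9-C5 has made, the charge on C8 and the charge on C5, all at the transition state.

Where does each step end? Both end in the ring drawn above. Computed for the finished rings, the reaction energy in electronic energy between the separate, relaxed molecules of the two sides at ωB97M-V/def2-TZVP//B3LYP-D3(BJ)/def2-SVP in the gas phase for the trimethylsilyl member, -29.3 kcal/mol, is higher than that for the 3-fluorophenyl member, -33.3 kcal/mol.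

Now the charges on the two azide ends. For N3, the charge on N3 at the transition state of the 3-fluorophenyl member, -0.19 e, is more positive than that at the transition state of the trimethylsilyl member, -0.43 e. For N9, the charge on N9 at the transition state of the trimethylsilyl member, -0.20 e, is more negative than that at the transition state of the 3-fluorophenyl member, -0.15 e.

Does the charge on N9 go along with the barrier here?

In this pair the lower barrier in electronic energy above the separated molecules at ωB97M-V/def2-TZVP//B3LYP-D3(BJ)/def2-SVP in the gas phase goes with the less negative charge on N9 at the transition state.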